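`C[NH:3][NH:6][C:2](C)(C)[CH2:4]O`

Bonds to keep straight for this step: C4-H3 forms, C2-C4 breaks, N3-H3 breaks. Nothing else is made or cut as drawn.

The starting molecule is `C[NH:3][NH:6][C:2](C)(C)[CH2:4]O`. C2 is the quaternary carbon: it carries two methyl groups, the nitrogen N6 and the hydroxymethyl carbon C4. N6 is bonded on to N3, and N3 carries a methyl group and the hydrogen H3. The chain to remember is H3 on N3, N3 on N6, N6 on C2, C2 on C4. H3 leaves N3 and ends up on C4, while C4 lets go of C2. That turns the hydroxymethyl group into a free molecule of methanol, `O[CH3:4]`. What remains is `C/[N:3]=[NH+:6]\[C-:2](C)C`, drawn with a double bond between N3 and N6, a positive formal charge on N6 and a negative formal charge on C2. One neutral molecule goes in, two neutral fragments come out, and one of them is drawn with separated charges.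

All stationary points, meaning the saddle point and the minima on both sides of it, were optimised at B3LYP-D3(BJ)/def2-SVP in the gas phase. Every other level below is a single point on those same structures.

Questions I want answered for later. How high is the barrier for this hydrogen shift with loss of methanol? What does each of the other levels make of it? And how does the reaction energy look from level to level?

Convention for these notes: unless something else is named, an energy here is an electronic energy at B3LYP-D3(BJ)/def2-SVP in the gas phase, and a barrier is counted from the minimum at the reactant end of the path.

Barriers: keeping the structures of the saddle point and of the minima on both sides as B3LYP-D3(BJ)/def2-SVP gave them, the barrier in electronic energy above the minimum at the reactant end of the path in the gas phase is 66.6 kcal/mol at B3LYP-D3(BJ)/def2-SVP, 66.3 kcal/mol at B3LYP/def2-SVP, 75.5 kcal/mol at M06-2X/def2-TZVP and 75.5 kcal/mol at ωB97M-V/def2-TZVP.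

Reaction energies get their own paragraph. At the geometry's own level the step has a reaction energy of 27.1 kcal/mol in electronic energy between the minima at the two ends of the path at B3LYP-D3(BJ)/def2-SVP in the gas phase. The single point that comes next yields a reaction energy of 24.7 kcal/mol in electronic energy between the minima at the two ends of the path at B3LYP/def2-SVP//B3LYP-D3(BJ)/def2-SVP in the gas phase. Next in the list comes a reaction energy of 33.2 kcal/mol in electronic energy between the minima at the two ends of the path at M06-2X/def2-TZVP//B3LYP-D3(BJ)/def2-SVP in the gas phase. The last single point returns a reaction energy of 34.4 kcal/mol in electronic energy between the minima at the two ends of the path at ωB97M-V/def2-TZVP//B3LYP-D3(BJ)/def2-SVP in the gas phase.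

Now the shifts of the barrier against the geometry's own level, same order of levels. To begin, in electronic energy in the gas phase, the change from B3LYP-D3(BJ)/def2-SVP to B3LYP/def2-SVP//B3LYP-D3(BJ)/def2-SVP moves the barrier, counted from the minimum at the reactant end of the path, by 0.3 kcal/mol, which counts as about the same. For the next level, in electronic energy in the gas phase, the change from B3LYP-D3(BJ)/def2-SVP to M06-2X/def2-TZVP//B3LYP-D3(BJ)/def2-SVP raises the barrier, counted from the minimum at the reactant end of the path, by 8.9 kcal/mol. To finish, in electronic energy in the gas phase, the change from B3LYP-D3(BJ)/def2-SVP to ωB97M-V/def2-TZVP//B3LYP-D3(BJ)/def2-SVP raises the barrier, counted from the minimum at the reactant end of the path, by 8.9 kcal/mol.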